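Start with the bonds in `N[C:8](C/[CH:2]=[CH:9]\N)=[CH2:1]>>N[C:8]12C[CH:2]1[CH:9](N)[CH2:1]2`: C8-C2 and C9-C1 have to be made, while C8-C1 and C9-C2 each drop to a single bond. In this step two carbon-carbon bonds form and two carbon-carbon double bonds become single bonds; the steps of its class, steps that start from one molecule, taken from a public data set and computed anew, all share this pattern of bonds between the same elements. In the steps of one class the same bonds change and the same ones share an atom; the members have at most 9 non-hydrogen atoms. What is the reactant? You have one open chain of five carbons with two double bonds. Read it from the end: C1 is a terminal methylene, double-bonded to C8; C8 carries an amino group and joins an unlabelled methylene carbon; that carbon joins C2, and C2 is double-bonded to C9, which carries another amino group. The C9-C2 double bond is drawn cis, with the unlabelled carbon and the amino group on the same side. Which atoms pair up? Each new bond joins an atom of one double bond to an atom of the other: C8 and C2 are the two atoms flanking the unlabelled carbon, C1 and C9 the two outer ends. What is new in the product? C8-C2 closes a three-membered ring with the unlabelled carbon, and C9-C1 closes a four-membered ring, the two rings sharing the C8-C2 bond. C8 now bears its amino group and three carbons, C9 its amino group, one hydrogen and two carbons, C2 one hydrogen and three carbons, and C1 two hydrogens and two carbons. Electronic energies in the gas phase, barriers from the minimum at the reactant end of the path; both levels on geometries from B3LYP-D3(BJ)/def2-SVP. This step's barrier is 67.5 kcal/mol at M06-2X/def2-TZVP and 66.1 kcal/mol at ωB97M-V/def2-TZVP: it moves by -1.4 kcal/mol. For that change the class's median is -0.8 kcal/mol over 53 steps computed alike; eight of ten lie between -2.1 kcal/mol and +1.3 kcal/mol; this step lies inside that span. A median move of -0.8 kcal/mol is less than the scatter around it: the allowance counts for more than the median; for a next step of this class computed alike, add the class's median to its barrier at M06-2X/def2-TZVP and allow 2.1 kcal/mol either way for the barrier at ωB97M-V/def2-TZVP: eight of ten or more of the counted steps lay inside. This step's own barriers, 67.5 kcal/mol at M06-2X/def2-TZVP and 66.1 kcal/mol at ωB97M-V/def2-TZVP, differ by 1.4 kcal/mol; the sum with the median, 66.7 kcal/mol, is 0.6 kcal/mol off, within the allowance. This step belongs to the 53 steps counted.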